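Note to self, start with the groups on the reacting atoms as drawn: `C[S:2](C)=O.C1CCC([C:7](=[O:9])[O:5][OH:8])C1>>C[S:2](C)(=O)=[O:8].C1CCC([C:7]([OH:9])=[O:5])C1`. S2 in `C[S:2](C)=O` carries two methyl groups and one oxygen, and neither molecule has a formal charge drawn on it. In `C1CCC([C:7](=[O:9])[O:5][OH:8])C1`, C7 is attached to a five-membered carbon ring and bears O9 by a double bond and O5 by a single bond. O5 is joined to O8, the outer oxygen of the peroxide chain, and O8 carries H8.

As drawn, from left to right, this step is an oxidation of a sulfoxide to a sulfone by a peracid. The barrier is computed for the neutral sulfoxide and the neutral peracid in the gas phase, so it gives no rate, and this step alone does not show how a sulfoxide compares with its sulfide.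

Now the bond changes, reading the two sides against each other. O8-O5 breaks and S2-O8 forms, which puts the outer peroxide oxygen on sulfur. O8-H8 breaks too, and H8-O9 forms, which puts the hydrogen on the oxygen that was drawn as the carbonyl oxygen. At C7, O5-C7 rises to a double bond and C7-O9 drops to a single bond. New in the sulfone `C[S:2](C)(=O)=[O:8]`: S2 now bears two oxygens. New in the carboxylic acid `[O:5]=[C:7]([OH:9])C1CCCC1`: O5 is the carbonyl oxygen on C7, and O9 is its hydroxyl oxygen, bearing the former H8.

The two barriers are taken from the separated molecules; one level serves throughout, B3LYP-D3(BJ)/def2-SVP, for geometries and harmonic frequencies too; free energies are for ideal gases at 1 atm each, 298.15 K; in this class two molecules meet at the saddle point. A Gibbs free energy of activation adds to the electronic barrier the changes in zero-point energy, thermal enthalpy and, times minus the temperature, entropy. This step's barrier goes from 6.1 kcal/mol in electronic energy to 16.8 kcal/mol in free energy: by +10.7 kcal/mol. At the saddle point the two partners travel and tumble as one body; the free motion that is lost shows in the entropy term, +10.7 kcal/mol by itself. 53 of this class's steps give a median correction of +11.0 kcal/mol; their middle four fifths span +10.4 kcal/mol to +11.7 kcal/mol; the step told here lies inside that range. On a further step of the class add 11.0 kcal/mol to the electronic barrier and keep a margin of 0.7 kcal/mol: that held in at least four of five counted steps. The rule's answer for this step is 17.1 kcal/mol, the calculated barrier 16.8 kcal/mol; they part by 0.3 kcal/mol: inside the margin.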